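In `CC(O)(O)[N:2]=[C:7]=O` the nitrogen N2 carries a carbon that holds a methyl group and two hydroxyl groups, and N2 is double-bonded to C7, which is double-bonded in turn to an oxygen. In `C=[CH:3]C` the carbon C3 is one end of the double bond; it bears a methyl group and the hydrogen H3.

What has to change to reach `C=[C:3](C)[C:7](=O)[NH:2]C(C)(O)O`? C7-C3 forms and N2-H3 forms, while C3-H3 breaks. N2-C7 drops to a single bond. The double bond of the alkene stays where it is drawn, and C7 keeps its oxygen.

Which shape does the saddle point take? The reacting atoms N2, C7, C3 and H3 form a ring of four atoms there. This saddle point and the minima on both sides of it were optimised at B3LYP-D3(BJ)/def2-SVP.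

How high is the barrier, and what does each of the other levels give on those geometries? A convention comes ahead of the numbers: energies are given in electronic energy at B3LYP-D3(BJ)/def2-SVP in the gas phase, unless something else is named, and a barrier is counted from the separated molecules.

With the geometries settled, the energy of the climb can be told level by level: the barrier in electronic energy above the separated molecules in the gas phase, always with the saddle point and the minima on both sides as optimised at B3LYP-D3(BJ)/def2-SVP, comes to 54.9 kcal/mol at B3LYP-D3(BJ)/def2-SVP, 60.2 kcal/mol at B3LYP/def2-SVP, 59.9 kcal/mol at M06-2X/def2-TZVP and 58.3 kcal/mol at ωB97M-V/def2-TZVP.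

What does the dispersion term contribute to this barrier? For this saddle point, at B3LYP-D3(BJ)/def2-SVP, in electronic energy, the D3(BJ) dispersion term lowers the barrier, counted from the separated molecules, by 5.3 kcal/mol.

How does the number differ once both the level's name and its basis set are exchanged? For the four-membered saddle point of this step, in electronic energy in the gas phase, the change from B3LYP-D3(BJ)/def2-SVP to M06-2X/def2-TZVP//B3LYP-D3(BJ)/def2-SVP raises the barrier, counted from the separated molecules, by 5.0 kcal/mol.

And for the remaining level? Here, in electronic energy in the gas phase, the change from B3LYP-D3(BJ)/def2-SVP to ωB97M-V/def2-TZVP//B3LYP-D3(BJ)/def2-SVP raises the barrier, counted from the separated molecules, by 3.4 kcal/mol.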